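We write up the bonds that change. `[Pd:2](<-[C:1]1N(C)C(=C(C)N1C)C)([C@H:6](C(OC)=O)[CH2:4]c1cc(O)ccc1-c1ccc(C(c2cccc(c2)O)=O)cc1)[Cl:3]>>[PdH:2]<-1([Cl:3])(<-[CH:6](=[CH:4]1c1c(-c2ccc(C(c3cc(O)ccc3)=O)cc2)ccc(O)c1)C(OC)=O)<-[C:1]1N(C(=C(N1C)C)C)C` By the drawing, Pd2-H4 forms, and C4-H4 breaks; C4 joins Pd2 as part of the bound alkene. What happens here is the loss of a beta hydrogen from a palladium alkyl to the metal. At the start Pd2 carries a tetramethyl imidazolylidene carbene and chloride. Energies and geometries were computed with a neural network potential named OrbMol v2. On the board, C6 carries a methyl ester, and C4 carries a hydroxyphenyl ring that holds a second benzene ring, which in turn bears a ketone. At the start H4 and C4 are held by Pd2 in an agostic contact, which the drawing omits. At the start C6 stands across Pd2 from C1, at the end the former H4 from Cl3, and no rearranged form was computed.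

The forecaster worked blind, with the drawing, the kind of step and a note on the starting form, and no number. The forecaster reasoned that the C4-H4 bond already leaned on the metal, so much of the cost of bringing hydrogen to palladium had been paid and only a short slide of H4 from C4 to Pd2 remained, which should need only a small barrier. The strongly donating carbene sat opposite C6, and that competition across the metal was taken to loosen Pd2-C6 and help C6 shift towards a side-on hold, while H4 arrived opposite the weakly donating chloride, a good site for a hydride. The ester on C6 seemed to make that carbon a less donating alkyl and the emerging alkene electron-poor, which favoured back-donation from the metal. The aryl group on C4 was thought to help slightly by conjugating with the forming double bond, though its bulk and twist might limit this. The complex was neutral, so the forecaster judged the metal less electrophilic than in a cationic analogue and the agostic contact probably modest, which put the barrier a little above the cationic case. The saddle point was pictured as fairly late, with Pd2-H4 close to a full hydride bond and C4-H4 strongly stretched.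

OrbMol v2 imitates ωB97M-V/def2-TZVPD; a small network taught at that level on like steps corrected its electronic energies. Now the energies go on the board. Counting starts at the starting minimum, with gas-phase electronic energy, save where noted. The calculation returns a 4.0 kcal/mol barrier in electronic energy. The barrier is that of a single starting conformer. The forecast of 5.0 kcal/mol for the barrier in electronic energy turned out 1.0 kcal/mol too high. Next to it we write a free energy barrier of 3.1 kcal/mol at 298 K and one atmosphere (low modes after Grimme). Thermal terms were taken from the potential without the correction. Electronic energies include no zero-point energy, while a hydrogen moves in this step. The end lies at 0.9 kcal/mol in electronic energy against the start, which counts as level. In free energy at 298 K the end lies at 0.8 kcal/mol against the start.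

We follow the hydrogen first. C4-H4 is 1.19 Å in the reactant form and 1.68 Å in the transition state. The guess of 1.50 Å for C4-H4 in the transition state ended up 0.18 Å too short. Pd2-H4 goes from 1.56 Å at the transition state to 1.53 Å in the product form. For Pd2-H4 in the transition structure the guess stood at 1.60 Å, 0.04 Å too long. The angle C1-Pd2-H4 runs from 88° in the transition state to 81° in the product form. Then we turn to the carbon framework. Pd2-C4 passes from 2.30 Å in the reactant form to 2.22 Å at the saddle. In the reactant form Pd2-C6 is 2.03 Å, at the saddle point 2.14 Å, in the product form 2.24 Å. C6-C4 runs from 1.49 Å through 1.41 Å in the transition structure to 1.37 Å. We finish with the ligands. Pd2-C1 goes from 2.08 Å through 2.04 Å at the saddle point to 2.00 Å. Pd2-Cl3 goes from 2.31 Å in the reactant form to 2.36 Å at the transition state and to 2.41 Å in the product form. The bound alkene ends with its two groups on opposite sides of the double bond. The earlier and later steps of the cycle were not calculated.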